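Question: how high is the barrier of the step `C1CCC(=[S:2])C1.C1CC1[C:9](=[O:1])[O:7][OH:6]>>C1CCC(=[S:2]=[O:6])C1.C1CC1[C:9]([OH:1])=[O:7]`, and what does its transition state look like?

From the structures alone, the forecaster reasoned that the thiocarbonyl sulfur should be a very good donor toward the outer peroxide oxygen. It reasoned that a large and soft sulfur with a high-lying lone pair should push that pair into the antibonding orbital of O6-O7. The forecaster concluded that so strong a nucleophile should face a low barrier. The forecaster argued that the strong sulfur-oxygen double bond and the loss of the weak peroxide should release a great deal of energy, and that such a driving force should bring the saddle point early. It expected O6-O7 to be stretched only moderately beyond its resting length, while S2-O6 should still be long and well short of its final value.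

As drawn, from left to right, this step is an oxidation of a thiocarbonyl compound at sulfur to a sulfine (a thiocarbonyl oxide) by a peracid.

Partner A is `[S:2]=C1CCCC1`, which bears S2, and partner B is `[O:1]=[C:9]([O:7][OH:6])C1CC1`, which bears O1, H6, O6, O7 and C9. In partner A, the sulfur S2 is doubly bonded to a carbon of a five-membered ring. In partner B, a three-membered ring stands on C9, and C9 carries the carbonyl oxygen O1 and the peroxide chain O7, O6, H6. Two bonds form, S2-O6 and H6-O1, and two break, O6-H6 and O6-O7. In the products, O6 sits on sulfur, and C9 bears O1 with the former H6 on it and a double bond to O7.

Now the geometry of the saddle point. The new sulfur-oxygen bond ends up as S2-O6 measuring 1.53 Å at the product end of the path, and the optimised structure has S2-O6 measuring 2.17 Å at the transition state. The forecast of 2.10 Å for S2-O6 was 0.07 Å too short, which counts as a hit. The peroxide link starts from O6-O7 measuring 1.43 Å at the reactant end of the path and stands at O6-O7 measuring 1.82 Å at the transition state. The forecast of 1.88 Å for O6-O7 was 0.06 Å too long, which counts as a hit. The hydrogen H6 starts with O6-H6 measuring 1.00 Å at the reactant end of the path, and the saddle point shows O6-H6 measuring 1.00 Å at the transition state. On the other side of H6 stands O1, with H6-O1 measuring 1.70 Å, set against H6-O1 measuring 1.01 Å at the product end of the path.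

How far has each bond come? By bond order is meant the Wiberg bond order in the IAO basis, by charge the IAO charge, at B3LYP-D3(BJ)/def2-SVP. The saddle point has an S2-O6 bond order of 0.45 at the transition state and an O6-O7 bond order of 0.51. Around C9, the calculation has an O7-C9 bond order of 1.30 and a C9-O1 bond order of 1.57. S2-O6 stands at 37% of its change in bond order, and O6-O7 stands at 47% of its change in bond order. H6-O1 stands at 13% of its change in bond order, and O6-H6 stands at 3% of its change in bond order. The four forming and breaking bonds have made 25% of their change in bond order on average. The blind forecast that the transition state would be early holds: this is an early transition state. Along the path H6-O1 and O6-H6 change together.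

Now the energies. Unless the sentence names something else, read every energy as enthalpy at ωB97M-V/def2-TZVP on geometries from B3LYP-D3(BJ)/def2-SVP in the gas phase and every barrier as measured from the separated molecules. The step as a whole comes to a -47.8 kcal/mol reaction energy in enthalpy between the separate, relaxed molecules of the two sides at ωB97M-V/def2-TZVP//B3LYP-D3(BJ)/def2-SVP in the gas phase. What does it cost to reach the saddle point? The electronic distortion energy of partner A at B3LYP-D3(BJ)/def2-SVP in the gas phase, 0.4 kcal/mol, is smaller than that of partner B, 24.4 kcal/mol. Against this stands an electronic interaction energy of -20.0 kcal/mol between the two distorted partners at the transition state at B3LYP-D3(BJ)/def2-SVP in the gas phase. The 0.4 kcal/mol of electronic energy to distort partner A, the 24.4 kcal/mol of electronic energy to distort partner B and the electronic interaction energy of -20.0 kcal/mol between them add up to the barrier of 4.8 kcal/mol in electronic energy above the separated molecules at B3LYP-D3(BJ)/def2-SVP in the gas phase. The barrier in enthalpy above the separated molecules in the gas phase, always with the saddle point and the minima on both sides as optimised at B3LYP-D3(BJ)/def2-SVP, comes to 4.4 kcal/mol at B3LYP-D3(BJ)/def2-SVP, 8.5 kcal/mol at B3LYP/6-31G(d), 8.9 kcal/mol at PBE0-D3(BJ)/def2-TZVP, 15.1 kcal/mol at ωB97X-D/def2-SVP and 15.6 kcal/mol at ωB97M-V/def2-TZVP. The blind forecast of 12.0 kcal/mol for the barrier in enthalpy above the separated molecules at ωB97M-V/def2-TZVP//B3LYP-D3(BJ)/def2-SVP in the gas phase was 3.6 kcal/mol too low.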